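Two bonds have to break in `C[c:3]1[n:5][n:9][n:4](-c2cccc(C3OCCO3)c2)[n:6]1>>C[C:3]#[N+:6][N-:4]c1cccc(C2OCCO2)c1.[N:5]#[N:9]`: C3-N5 and N4-N9. The list of bonds to be made, as drawn, is empty. As drawn, from left to right, this step is a loss of dinitrogen from a 2,5-disubstituted tetrazole to a nitrile imine.

Read off the drawing, the reactant `C[c:3]1[n:5][n:9][n:4](-c2cccc(C3OCCO3)c2)[n:6]1` is a five-membered ring of one carbon and four nitrogens. The carbon carries a methyl group, and one nitrogen carries a phenyl ring that bears a dioxolane ring. The labels place the methyl group on C3 and the phenyl ring on N4. Between those two atoms the ring runs two ways: through N6 on one side, and through N5 and N9 on the other. Breaking C3-N5 and N4-N9 takes N5 and N9 out of the ring as one unit, `[N:5]#[N:9]`, in which N9-N5 is drawn as a triple bond. The remaining fragment is the open chain `C[C:3]#[N+:6][N-:4]c1cccc(C2OCCO2)c1`. In it C3 carries the methyl group and a triple bond to N6, N6 has the formal positive charge, and N4 has the formal negative charge and the phenyl ring. The phenyl and dioxolane rings are drawn alike on both sides.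

How high does the saddle point between these structures stand, and how far does that number differ from one level of theory to another? How large is the reaction energy at each level? The saddle point and the minima on both sides were optimised at B3LYP-D3(BJ)/def2-SVP, and every other level named here is a single point on those geometries.

For the energies that come next, energies are given in electronic energy at B3LYP-D3(BJ)/def2-SVP in the gas phase, unless something else is named, and a barrier is counted from the reactant at its lowest located minimum. The saddle point stands at a 39.1 kcal/mol barrier in electronic energy above the reactant at its lowest located minimum at B3LYP-D3(BJ)/def2-SVP in the gas phase. Between the two sides of the step the calculation places a 21.4 kcal/mol reaction energy in electronic energy between the separate, relaxed molecules of the two sides at B3LYP-D3(BJ)/def2-SVP in the gas phase.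

Take the basis set next. This calculation yields a 38.5 kcal/mol barrier in electronic energy above the reactant at its lowest located minimum at B3LYP-D3(BJ)/6-31G(d)//B3LYP-D3(BJ)/def2-SVP in the gas phase. For the two sides it yields a 23.2 kcal/mol reaction energy in electronic energy between the separate, relaxed molecules of the two sides at B3LYP-D3(BJ)/6-31G(d)//B3LYP-D3(BJ)/def2-SVP in the gas phase. What is the shift in the barrier? Going from B3LYP-D3(BJ)/def2-SVP to B3LYP-D3(BJ)/6-31G(d)//B3LYP-D3(BJ)/def2-SVP, in electronic energy in the gas phase, moves the barrier, counted from the reactant at its lowest located minimum, by 0.7 kcal/mol, which counts as about the same.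

A further single point stands on these geometries. Here the saddle point comes out at a 38.5 kcal/mol barrier in electronic energy above the reactant at its lowest located minimum at B3LYP/6-31G(d)//B3LYP-D3(BJ)/def2-SVP in the gas phase. The two sides stand apart by a 19.6 kcal/mol reaction energy in electronic energy between the separate, relaxed molecules of the two sides at B3LYP/6-31G(d)//B3LYP-D3(BJ)/def2-SVP in the gas phase. Going from B3LYP-D3(BJ)/def2-SVP to B3LYP/6-31G(d)//B3LYP-D3(BJ)/def2-SVP, in electronic energy in the gas phase, moves the barrier, counted from the reactant at its lowest located minimum, by 0.6 kcal/mol, which counts as about the same.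

One single point remains. On the same structures it has a 46.6 kcal/mol barrier in electronic energy above the reactant at its lowest located minimum at ωB97M-V/def2-TZVP//B3LYP-D3(BJ)/def2-SVP in the gas phase. Its figure for the two sides is a 22.1 kcal/mol reaction energy in electronic energy between the separate, relaxed molecules of the two sides at ωB97M-V/def2-TZVP//B3LYP-D3(BJ)/def2-SVP in the gas phase. Going from B3LYP-D3(BJ)/def2-SVP to ωB97M-V/def2-TZVP//B3LYP-D3(BJ)/def2-SVP, in electronic energy in the gas phase, raises the barrier, counted from the reactant at its lowest located minimum, by 7.5 kcal/mol.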